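The bonds that have to be made and broken carry their atom labels in `N#CC[C:7]1=[C:5](Cl)[CH2:8][N:3]=[N:1][CH2:9]1>>N#CC[C:7]([C:5](Cl)=[CH2:8])=[CH2:9].[N:3]#[N:1]`. As drawn, from left to right, this step is a retro-Diels-Alder loss of dinitrogen from a 3,6-dihydropyridazine to a diene. One molecule gives two. The reactant, `N#CC[C:7]1=[C:5](Cl)[CH2:8][N:3]=[N:1][CH2:9]1`, is a six-membered ring of four carbons and two nitrogens. The ring runs N1, N3, C8, C5, C7, C9 and closes from C9 back to N1. N1 and N3 are neighbours joined by a double bond, and another double bond joins C5 to C7. C8 and C9 are methylene carbons, each with two hydrogens, and the two nitrogens carry no substituent beyond their ring bonds. C5 bears a chlorine atom. C7 bears a cyanomethyl group, a methylene carbon that carries the cyano group. Neither the chlorine nor the cyanomethyl group takes part in any bond that changes.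

Two bonds break: C8-N3 and C9-N1. Each of them joins a ring nitrogen to a methylene carbon, and each of those methylene carbons is bonded to one carbon of the C5-C7 double bond. Between the atoms of the ring, no new connection forms, and every other change is one of bond order. C8-C5 rises to a double bond, C7-C9 rises to a double bond, and C5-C7 drops to a single bond. N1-N3 rises to a triple bond.

What is new in the products is a free molecule of dinitrogen, `N#N`, and an open chain, `[CH2:8]=[C:5](Cl)[C:7](=[CH2:9])CC#N`, in which two carbon-carbon double bonds are joined through C5-C7, with C8 and C9 now methylene ends.

Counted from the reactant at its lowest located minimum; in this class one molecule passes through the saddle point; all at B3LYP-D3(BJ)/def2-SVP, geometries and harmonic frequencies too, as an ideal gas at 298.15 K and 1 atm. A Gibbs free energy of activation adds to the electronic barrier the changes in zero-point energy, thermal enthalpy and, times minus the temperature, entropy. 11.3 kcal/mol in electronic energy, 9.8 kcal/mol in free energy: a correction of -1.5 kcal/mol. 337 reactions of the class are counted: their median correction is -1.9 kcal/mol, and four of five run from -2.3 kcal/mol to -1.3 kcal/mol; here it lies inside that range. Among these reactions a correction of -1.9 kcal/mol brought the electronic barrier to the one in free energy, within a margin of 0.6 kcal/mol, in at least four cases in five. What the median correction gives here, 9.4 kcal/mol, misses the computed 9.8 kcal/mol by 0.4 kcal/mol: inside the margin.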